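What does "the barrier" of this step mean, and how high is it?

Start with the groups as drawn: `CC(=O)/[CH:8]=[CH:5]/[CH:4]=[CH2:3].COC(OC)[CH:9]=[O:2]>>COC(OC)[C@H:9]1[C@@H:8](C(C)=O)[CH:5]=[CH:4][CH2:3][O:2]1`. In the first molecule an acetyl group sits on C8, at one end of the chain C8, C5, C4, C3, and C3 is a methylene end. In the second molecule C9 is the aldehyde carbon, O2 is its oxygen, and next to C9 stands the carbon with the two methoxy groups. The new bonds are C8-C9 and C3-O2, so a ring of six atoms closes. C8-C5, C4-C3 and C9-O2 each drop to a single bond, and C5-C4 rises to a double bond.

The step drawn here, read from left to right, is a hetero-Diels-Alder reaction of a diene with a heterodienophile.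

From these structures alone, the forecaster reasoned that the acetyl group would drain electron density from the diene. It thought the two methoxy groups would leave C9 poorer in electrons. Two such partners should match badly, and the forecaster judged the carbonyl pi bond a reluctant component. It expected a barrier above that of an all-carbon cycloaddition of matched partners.

Trading two pi bonds for two sigma bonds should release energy. The forecaster expected less release than in a carbon-only cycloaddition because the strong carbonyl pi bond would be sacrificed. It also thought the acetyl group's lost conjugation would cost something.

Now the barrier itself. Unless something else is named, an energy here is an electronic energy at ωB97M-V/def2-TZVP on geometries from B3LYP-D3(BJ)/def2-SVP in the gas phase and a barrier is counted from the separated molecules. For this saddle point the calculation has a barrier of 19.8 kcal/mol in electronic energy above the separated molecules at ωB97M-V/def2-TZVP//B3LYP-D3(BJ)/def2-SVP in the gas phase. The blind forecast of 26.0 kcal/mol for the barrier in electronic energy above the separated molecules at ωB97M-V/def2-TZVP//B3LYP-D3(BJ)/def2-SVP in the gas phase was 6.2 kcal/mol too high.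

The level of theory is the next thing to vary. One set of structures, the saddle point and the minima on both sides as optimised at B3LYP-D3(BJ)/def2-SVP, gives a barrier in electronic energy above the separated molecules in the gas phase of 13.5 kcal/mol at B3LYP-D3(BJ)/def2-SVP, 18.8 kcal/mol at B3LYP-D3(BJ)/def2-TZVP, 12.1 kcal/mol at PBE0-D3(BJ)/def2-SVP, 16.1 kcal/mol at PBE0-D3(BJ)/def2-TZVP and 19.8 kcal/mol at ωB97M-V/def2-TZVP. Taking the level of the geometries as the reference, from B3LYP-D3(BJ)/def2-SVP to B3LYP-D3(BJ)/def2-TZVP//B3LYP-D3(BJ)/def2-SVP the barrier, counted from the separated molecules, rises by 5.3 kcal/mol; both barriers are in electronic energy in the gas phase. With the same reference, from B3LYP-D3(BJ)/def2-SVP to PBE0-D3(BJ)/def2-SVP//B3LYP-D3(BJ)/def2-SVP the barrier, counted from the separated molecules, falls by 1.4 kcal/mol; both barriers are in electronic energy in the gas phase. From B3LYP-D3(BJ)/def2-SVP to PBE0-D3(BJ)/def2-TZVP//B3LYP-D3(BJ)/def2-SVP the barrier, counted from the separated molecules, rises by 2.6 kcal/mol; both barriers are in electronic energy in the gas phase.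

Continuum solvent models come last. At B3LYP-D3(BJ)/def2-SVP, in electronic energy, a conductor-like polarizable continuum model of acetonitrile in place of the gas phase raises the barrier, counted from the separated molecules, by 2.1 kcal/mol. At B3LYP-D3(BJ)/def2-SVP, in electronic energy, the SMD (solvation model based on density) continuum model of acetonitrile in place of the gas phase raises the barrier, counted from the separated molecules, by 2.1 kcal/mol. At B3LYP-D3(BJ)/def2-SVP, in electronic energy, a conductor-like polarizable continuum model of toluene in place of the gas phase raises the barrier, counted from the separated molecules, by 1.2 kcal/mol. At B3LYP-D3(BJ)/def2-SVP, in electronic energy, the SMD (solvation model based on density) continuum model of toluene in place of the gas phase raises the barrier, counted from the separated molecules, by 1.8 kcal/mol.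

Turning to where the step leads, the blind forecast of -13.0 kcal/mol for the reaction energy in electronic energy between the separate, relaxed molecules of the two sides at ωB97M-V/def2-TZVP//B3LYP-D3(BJ)/def2-SVP in the gas phase was 16.4 kcal/mol too high. The calculation has a -29.4 kcal/mol reaction energy in electronic energy between the separate, relaxed molecules of the two sides at ωB97M-V/def2-TZVP//B3LYP-D3(BJ)/def2-SVP in the gas phase. The path shows a -25.4 kcal/mol reaction energy in electronic energy between the minima at the two ends of the path at ωB97M-V/def2-TZVP//B3LYP-D3(BJ)/def2-SVP in the gas phase. Its ends also carry a -22.5 kcal/mol reaction energy in electronic energy between the minima at the two ends of the path at B3LYP-D3(BJ)/def2-SVP in the gas phase.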